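`COC(OC)[C@H:8]([CH:5]=[CH2:2])[N+:6](C)(C)[O-:4]>>COC(OC)/[CH:8]=[CH:5]\[CH2:2][O:4][N:6](C)C`

`C[N+:6](C)([C@@H:8](c1ccccc1Cl)[CH:5]=[CH2:2])[O-:4]>>C[N:6](C)[O:4][CH2:2]/[CH:5]=[CH:8]\c1ccccc1Cl`

Each of the two reactions drawn here, read from left to right, is a [2,3]-Meisenheimer rearrangement of an allylic amine oxide.

In both the dimethoxymethyl member and the 2-chlorophenyl member, the reactant is built the same way around N6. This nitrogen carries two methyl groups and the oxygen O4, with a formal positive charge on N6 and a formal negative charge on O4; its remaining bond runs to C8. C8 also bears one hydrogen and a vinyl group, whose double bond joins C5 and C2. In both reactions C2-O4 forms and C8-N6 breaks, while C5-C8 rises to a double bond and C2-C5 drops to a single bond. The nitrogen-oxygen bond stays in place, and the formal charges are gone from the products. The one group that is changed stands directly on C8, the atom whose bond to N6 breaks. In the dimethoxymethyl member it is a carbon bearing one hydrogen and two methoxy groups; in the 2-chlorophenyl member it is a benzene ring with chlorine on the ring carbon next to the point of attachment. Each product is an open chain: the dimethylamino nitrogen N6 is bonded to O4, O4 to the methylene carbon C2, and C2 to C5, and the changed group remains on C8 at the far end of the double bond.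

The numbers compared are electronic energies in the gas phase; gaps of 1.0 kcal/mol or less are left uncalled; a barrier means, for both members, the height above the reactant at its lowest located minimum; no structure is optimised anew for either level: the geometries are those of B3LYP-D3(BJ)/def2-SVP.

The barriers at B3LYP-D3(BJ)/def2-SVP are 15.8 kcal/mol for the dimethoxymethyl member and 10.2 kcal/mol for the 2-chlorophenyl member; the 2-chlorophenyl member's is the lower by 5.6 kcal/mol.

For the dimethoxymethyl member the barrier at ωB97M-V/def2-TZVP is 26.9 kcal/mol, for the 2-chlorophenyl member it is 20.1 kcal/mol; the 2-chlorophenyl member's is the lower by 6.8 kcal/mol.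

With the change of level the dimethoxymethyl member's barrier moves by +11.1 kcal/mol and the 2-chlorophenyl member's by +9.9 kcal/mol; with its sign, as the 2-chlorophenyl member's barrier less the dimethoxymethyl member's, the gap reads -5.6 kcal/mol and then -6.8 kcal/mol: a move of 1.2 kcal/mol.

Among 68 counted pairs that 48 reactions of the class form, by size, the median move is 11.1 kcal/mol for a barrier and 1.0 kcal/mol for a gap, and eight gaps of ten move by 1.9 kcal/mol or less; counted over the 37 pairs whose gap is called at B3LYP-D3(BJ)/def2-SVP: the same order at ωB97M-V/def2-TZVP in 34, the other order in none, too close to call in 3; this pair is one of those counted.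

Where a further pair of the class comes in, the gap at B3LYP-D3(BJ)/def2-SVP carries over to ωB97M-V/def2-TZVP as it is, within 1.9 kcal/mol in eight cases of ten; against a gap's 1.0 kcal/mol, a barrier's own median move is 11.1 kcal/mol: twice as much or more; the 1.9 kcal/mol comes from the spread of the gaps' moves and says nothing of the error of either level.

This pair's gap moves by 1.2 kcal/mol, within the allowance of 1.9 kcal/mol; the pair's order holds: the 2-chlorophenyl member has the lower barrier at B3LYP-D3(BJ)/def2-SVP and at ωB97M-V/def2-TZVP.

How often such an estimate holds was counted on some computed cases of the class; for further cases it may hold less often.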